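In `C[C:5]1=[C:2](c2ccncc2)[CH2:9][N:1]=[N:3][CH2:7]1>>C[C:5]([C:2](c1ccncc1)=[CH2:9])=[CH2:7].[N:1]#[N:3]` the bonds that have to break are C9-N1 and C7-N3. N1 and N3 leave as dinitrogen: N3-N1 starts as a double bond in the ring and ends as a triple bond. The ring as drawn has six atoms: C5, C2, C9, N1, N3 and C7. C5 carries a methyl group and C2 carries a pyridine ring. On the carbon side, C9-C2 rises to a double bond, C5-C7 rises to a double bond, and C2-C5 drops to a single bond. As drawn, from left to right, this step is a retro-Diels-Alder loss of dinitrogen from a 3,6-dihydropyridazine to a diene.

The saddle point and the minima on both sides were optimised at B3LYP-D3(BJ)/def2-SVP, and every other level here is a single point on those structures. How high is the barrier of this step at each level? What does each level give for the reaction energy? And how far does each barrier stand from the one at the level of the structures? The level is B3LYP-D3(BJ)/def2-SVP in the gas phase and the energies are given in electronic energy, unless something else is named; a barrier is counted from the reactant at its lowest located minimum.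

For this step, the calculation arrives at a barrier in electronic energy above the reactant at its lowest located minimum at B3LYP-D3(BJ)/def2-SVP in the gas phase that comes to 11.5 kcal/mol. Keeping those structures, the step has a barrier in electronic energy above the reactant at its lowest located minimum at B3LYP-D3(BJ)/def2-TZVP//B3LYP-D3(BJ)/def2-SVP in the gas phase that comes to 9.8 kcal/mol. The same saddle point carries a barrier in electronic energy above the reactant at its lowest located minimum at PBE0-D3(BJ)/def2-SVP//B3LYP-D3(BJ)/def2-SVP in the gas phase that comes to 15.8 kcal/mol. Another single point on it gives a barrier in electronic energy above the reactant at its lowest located minimum at M06-2X/def2-TZVP//B3LYP-D3(BJ)/def2-SVP in the gas phase that comes to 13.4 kcal/mol. For the breaking of C9-N1 and C7-N3, the next single point returns a barrier in electronic energy above the reactant at its lowest located minimum at ωB97X-D/def2-TZVP//B3LYP-D3(BJ)/def2-SVP in the gas phase that comes to 15.5 kcal/mol. The series closes with a barrier in electronic energy above the reactant at its lowest located minimum at ωB97M-V/def2-TZVP//B3LYP-D3(BJ)/def2-SVP in the gas phase that comes to 14.5 kcal/mol.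

Now the products: the diene and dinitrogen, set against the ring. The step as drawn has a reaction energy of -28.9 kcal/mol in electronic energy between the separate, relaxed molecules of the two sides at B3LYP-D3(BJ)/def2-SVP in the gas phase. On the same structures, the next single point finds a reaction energy of -35.1 kcal/mol in electronic energy between the separate, relaxed molecules of the two sides at B3LYP-D3(BJ)/def2-TZVP//B3LYP-D3(BJ)/def2-SVP in the gas phase. Another single point shows a reaction energy of -20.7 kcal/mol in electronic energy between the separate, relaxed molecules of the two sides at PBE0-D3(BJ)/def2-SVP//B3LYP-D3(BJ)/def2-SVP in the gas phase. Next comes a reaction energy of -35.7 kcal/mol in electronic energy between the separate, relaxed molecules of the two sides at M06-2X/def2-TZVP//B3LYP-D3(BJ)/def2-SVP in the gas phase. The same two sides come out with a reaction energy of -32.7 kcal/mol in electronic energy between the separate, relaxed molecules of the two sides at ωB97X-D/def2-TZVP//B3LYP-D3(BJ)/def2-SVP in the gas phase. The series for the products closes with a reaction energy of -34.7 kcal/mol in electronic energy between the separate, relaxed molecules of the two sides at ωB97M-V/def2-TZVP//B3LYP-D3(BJ)/def2-SVP in the gas phase.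

Now each single point goes beside the level of the structures, in the same order, for the barrier alone. For this saddle point, going from B3LYP-D3(BJ)/def2-SVP to B3LYP-D3(BJ)/def2-TZVP//B3LYP-D3(BJ)/def2-SVP, in electronic energy in the gas phase, lowers the barrier, counted from the reactant at its lowest located minimum, by 1.7 kcal/mol. Taking the next one, going from B3LYP-D3(BJ)/def2-SVP to PBE0-D3(BJ)/def2-SVP//B3LYP-D3(BJ)/def2-SVP, in electronic energy in the gas phase, raises the barrier, counted from the reactant at its lowest located minimum, by 4.3 kcal/mol. On the same structures, going from B3LYP-D3(BJ)/def2-SVP to M06-2X/def2-TZVP//B3LYP-D3(BJ)/def2-SVP, in electronic energy in the gas phase, raises the barrier, counted from the reactant at its lowest located minimum, by 1.9 kcal/mol. For the step as drawn, going from B3LYP-D3(BJ)/def2-SVP to ωB97X-D/def2-TZVP//B3LYP-D3(BJ)/def2-SVP, in electronic energy in the gas phase, raises the barrier, counted from the reactant at its lowest located minimum, by 4.0 kcal/mol. Closing the series, going from B3LYP-D3(BJ)/def2-SVP to ωB97M-V/def2-TZVP//B3LYP-D3(BJ)/def2-SVP, in electronic energy in the gas phase, raises the barrier, counted from the reactant at its lowest located minimum, by 3.0 kcal/mol.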